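`C/[N:5]=[CH:4]/[C:8](CC#N)=[C:3](C)[CH3:2]>>C[NH:5]/[CH:4]=[C:8](/CC#N)[C:3](C)=[CH2:2]`

`CC(C)[C:8](/[CH:4]=[N:5]/C)=[C:3](C)[CH3:2]>>CC(C)/[C:8](=[CH:4]/[NH:5]C)[C:3](C)=[CH2:2]`

Each of the two reactions drawn here, read from left to right, is a [1,5] sigmatropic shift of hydrogen from a methyl group, cis to the imine carbon and facing the lone pair of nitrogen, to the nitrogen of a 1-azadiene, giving a dienamine.

The single change between the two structures sits on C8: the cyanomethyl member carries a cyanomethyl group there, the isopropyl member an isopropyl group, and the rest of the two reactants is the same. Each reactant is an imine. N5 carries a methyl group and is double-bonded to C4; C4 bears one hydrogen and is joined to C8; C8 is double-bonded to C3. C3 carries two methyl groups, and one of them is C2, which holds H2.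

The same bonds change in both members. H2-C2 breaks and H2-N5 forms, so H2 passes from carbon to nitrogen. Along the chain C2, C3, C8, C4, N5, C4-N5 drops to a single bond, C8-C4 rises to a double bond, C3-C8 drops to a single bond and C2-C3 rises to a double bond.

The varied group stays on C8, the middle atom of that chain, two bonds from C2 and two bonds from N5. Both bonds from C8 along the chain change; the bond to the group is drawn alike on both sides. In the cyanomethyl member the cyano group stands one carbon out from C8.

Each product is a dienamine: N5 holds the former H2, its methyl group and C4, C4 is double-bonded to C8, and C3 is double-bonded to the methylene end C2 and keeps its other methyl group.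

The geometries come from the gas phase for both media; the zero of both barriers is the reactant at its lowest located minimum; every barrier below is an electronic energy at B3LYP-D3(BJ)/def2-SVP; no lower barrier is named where the two lie within 1.0 kcal/mol.

The cyanomethyl member comes to a barrier of 27.8 kcal/mol in the gas phase, the isopropyl member to one of 24.0 kcal/mol: the isopropyl member has the lower barrier, by 3.8 kcal/mol.

In a conductor-like polarizable continuum model of toluene the barrier is 28.0 kcal/mol for the cyanomethyl member and 24.1 kcal/mol for the isopropyl member: the isopropyl member has the lower barrier, by 3.9 kcal/mol.

With the change of medium the cyanomethyl member's barrier moves by +0.2 kcal/mol and the isopropyl member's by +0.1 kcal/mol; with its sign, as the isopropyl member's barrier less the cyanomethyl member's, the gap reads -3.8 kcal/mol and then -3.9 kcal/mol: a move of 0.1 kcal/mol.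

For the 163 pairs counted in this class, which 135 reactions make up, the same change of medium moves a barrier by 0.2 kcal/mol in the median and a pair's gap by 0.2 kcal/mol, sizes without sign; eight of ten gaps move by 0.6 kcal/mol or less; taken over the 91 pairs whose gap is called in the gas phase: the same order in the conductor-like model of toluene in 86, the other order in none, too close to call in 5; this pair is one of those counted.

Should a further pair of this class come up, the estimate of the gap in the conductor-like model of toluene is the gap in the gas phase, to within 0.6 kcal/mol in eight cases of ten; the barriers themselves move no further in this class: 0.2 kcal/mol in the median against 0.2 kcal/mol; these numbers are on the change of medium alone, not on how true the continuum model is.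

Worked on this pair: a move of 0.1 kcal/mol, within the allowance of 0.6 kcal/mol; the pair's order holds: the isopropyl member has the lower barrier in the gas phase and in the conductor-like model of toluene.

How often such an estimate holds was counted on some computed cases of the class; for further cases it may hold less often.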